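`Fc1ccccc1[C:2]#[N+:5][S-:3].FC(F)(F)[C:6]#[CH:7]>>Fc1ccccc1-[c:2]1[n:5][s:3][cH:7][c:6]1C(F)(F)F`

`COC[C:2]#[N+:5][S-:3].FC(F)(F)[C:6]#[CH:7]>>COC[c:2]1[n:5][s:3][cH:7][c:6]1C(F)(F)F`

One class holds both reactions shown: taken from left to right as drawn, either one is a 1,3-dipolar cycloaddition of a nitrile sulfide to an alkyne.

The single change between the two structures is the group on C2: a 2-fluorophenyl group in the 2-fluorophenyl member, a methoxymethyl group in the methoxymethyl member. On the left-hand side of each reaction stand two molecules. One is the nitrile sulfide, with C2 triply bonded to N5, N5 bonded to S3, a formal positive charge on N5 and a formal negative charge on S3. The other is the same alkyne in both members, with the triple bond C6-C7, a trifluoromethyl group on C6 and a hydrogen on C7. On the right-hand side of each stands one molecule, which has a five-membered ring of three carbons, one nitrogen and one sulfur and carries no formal charge. Two bonds are new on the right, C2-C6 and S3-C7, and they close the ring through C2, N5, S3, C7 and C6. The triple bonds C2-N5 and C6-C7 are gone; each of these atom pairs remains joined by a ring bond. The changed group stands directly on C2 on both sides, an atom whose bonds change. On the right-hand side, C2 lies in the ring between N5 and C6. The 2-fluorophenyl group has its fluorine on the benzene carbon next to the one attached to C2; the methoxymethyl group is attached to C2 by its methylene carbon, with the oxygen next along the chain.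

Lower means further towards the negative; at 1.0 kcal/mol or less apart, two reaction energies are too close to call; the four reaction energies are electronic energies, computed for the gas phase; either member's reaction energy is a difference between the separate, relaxed molecules of the two sides: right-hand side less left-hand side; at neither level is a structure relaxed again: reactants and products stand as optimised at B3LYP-D3(BJ)/def2-SVP.

The 2-fluorophenyl member's reaction energy at B3LYP-D3(BJ)/def2-SVP amounts to -84.1 kcal/mol, the methoxymethyl member's to -90.2 kcal/mol, so that the methoxymethyl member lies 6.1 kcal/mol lower.

For the reaction energy at ωB97M-V/def2-TZVP the calculation returns -91.6 kcal/mol for the 2-fluorophenyl member and -95.0 kcal/mol for the methoxymethyl member: a difference of 3.4 kcal/mol, and the methoxymethyl member lies lower.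

On paper, the methoxymethyl member's reaction forwards and the 2-fluorophenyl member's backwards add up to an exchange, whose energy is the methoxymethyl member's reaction energy less the 2-fluorophenyl member's.

The step from B3LYP-D3(BJ)/def2-SVP to ωB97M-V/def2-TZVP changes the reaction energy of the 2-fluorophenyl member by -7.5 kcal/mol and that of the methoxymethyl member by -4.8 kcal/mol; that takes the difference from -6.1 kcal/mol to -3.4 kcal/mol: a change of 2.7 kcal/mol.

From 281 reactions of this class 363 pairs were formed and counted: the median shift of a reaction energy is 6.6 kcal/mol in size, the median change of a difference 0.5 kcal/mol; eight in ten differences change by 1.1 kcal/mol or less; of 186 pairs with a lower member at B3LYP-D3(BJ)/def2-SVP, that member is still the lower at ωB97M-V/def2-TZVP in 164, the other one in 6, and the call is too close in 16; this pair was itself counted.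

For a pair of the class that was not counted, take the difference at ωB97M-V/def2-TZVP to be its value at B3LYP-D3(BJ)/def2-SVP: within 1.1 kcal/mol of that value eight times out of ten; of the 186 ranked pairs the ranking survives in 164; the 0.5 kcal/mol of a difference compares with 6.6 kcal/mol for a reaction energy on its own: at least double; the accuracy of either level is not what these counts test.

Held against that rule, this pair's difference changes by 2.7 kcal/mol, outside the rule's 1.1 kcal/mol; the methoxymethyl member stays the lower member, at B3LYP-D3(BJ)/def2-SVP and at ωB97M-V/def2-TZVP.

How often such an estimate holds was counted on some computed cases of the class; for further cases it may hold less often.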